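`CC(C)/[CH:1]=[S+:3]/[O-:5].c1coc([CH:8]=[CH2:9])n1`

I start with the ring of five reacting atoms at the saddle point: C1, S3, O5, C8 and C9. They come from this step: `CC(C)/[CH:1]=[S+:3]/[O-:5].c1coc([CH:8]=[CH2:9])n1>>CC(C)[C@@H:1]1[S:3][O:5][C@@H:8](c2ncco2)[CH2:9]1`. I read the left side. C1 carries the isopropyl group and one hydrogen, and it is double-bonded to S3. S3 carries the positive charge and O5 the negative one. In the partner, C8 and C9 are joined by the double bond. C8 carries the five-membered ring with its oxygen and nitrogen, and C9 is the methylene end.

Now I read the right side. C1 is joined to C9, and O5 is joined to C8. Two bonds form, C1-C9 and O5-C8. C1-S3 drops to a single bond. C9-C8 drops to a single bond. The product holds a five-membered ring of C1, S3, O5, C8 and C9. The step drawn here, read from left to right, is a 1,3-dipolar cycloaddition of a sulfine (a thiocarbonyl oxide) to an alkene.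

I fix the geometries next. The saddle point and the minima on both sides were optimised at B3LYP-D3(BJ)/def2-SVP. Every other level here is a single point on those geometries. Two questions stand open. How high is this saddle point? What does a change of level do to that number? Barriers are counted from the separated molecules; unless something else is named they are given in electronic energy, in the gas phase, at B3LYP-D3(BJ)/def2-SVP. This step's numbers are for its exo transition state.

I take the shifts now, one level at a time. I begin with B3LYP/def2-SVP, whose name keeps the basis set. Going from B3LYP-D3(BJ)/def2-SVP to B3LYP/def2-SVP//B3LYP-D3(BJ)/def2-SVP, in electronic energy in the gas phase, raises the barrier, counted from the separated molecules, by 9.0 kcal/mol. Then I turn to ωB97X-D/6-311+G(d,p), whose name carries another functional and another basis set. Going from B3LYP-D3(BJ)/def2-SVP to ωB97X-D/6-311+G(d,p)//B3LYP-D3(BJ)/def2-SVP, in electronic energy in the gas phase, raises the barrier, counted from the separated molecules, by 7.9 kcal/mol.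

Now I want the barriers themselves, in the same order. I begin where the geometry was found, with a barrier in electronic energy above the separated molecules at B3LYP-D3(BJ)/def2-SVP in the gas phase that comes to 4.3 kcal/mol. Next comes a barrier in electronic energy above the separated molecules at B3LYP/def2-SVP//B3LYP-D3(BJ)/def2-SVP in the gas phase that comes to 13.2 kcal/mol. The last entry is a barrier in electronic energy above the separated molecules at ωB97X-D/6-311+G(d,p)//B3LYP-D3(BJ)/def2-SVP in the gas phase that comes to 12.2 kcal/mol.

One end of the step remains, the closed ring of the product. What energy separates the two sides? I write down a reaction energy of -41.8 kcal/mol in electronic energy between the separate, relaxed molecules of the two sides at B3LYP-D3(BJ)/def2-SVP in the gas phase. Beside it I place a reaction energy of -33.3 kcal/mol in electronic energy between the separate, relaxed molecules of the two sides at B3LYP/def2-SVP//B3LYP-D3(BJ)/def2-SVP in the gas phase. I finish with a reaction energy of -40.9 kcal/mol in electronic energy between the separate, relaxed molecules of the two sides at ωB97X-D/6-311+G(d,p)//B3LYP-D3(BJ)/def2-SVP in the gas phase. Outside that comparison, ωB97M-V/def2-TZVP, which benchmarks usually find more accurate, gives this step a barrier of 16.3 kcal/mol and a reaction energy of -34.5 kcal/mol on the same geometries.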